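The reactant side holds two molecules, a carbonyl oxide with a methyl group on its carbon and acetamide, and the whole change is drawn as `C/[CH:8]=[O+:3]/[O-:2].N[C:6](=O)[CH3:7]>>C[CH:8]([O:3][O:2][C:6](N)=O)[CH3:7]`. The product is a peroxide that links an isopropyl group to a carbamoyl group. Two bonds form, C6-O2 and C8-C7, and one bond breaks, C7-C6. In the calculation, where the path begins, the two partners lie side by side in one complex.

Reactant end of the path, transition state, product end: in that order, the Wiberg orders (IAO basis, at B3LYP-D3(BJ)/def2-SVP) of the bonds that change: C6-O2 0.00, 0.54, 0.97; C8-C7 0.00, 0.36, 1.01; C7-C6 0.99, 0.53, 0.00; C8-O3 1.54, 1.31, 0.92.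

C6-O2 joins the terminal oxygen of the carbonyl oxide to the carbonyl carbon of the amide, and C8-C7 joins the carbon of the carbonyl oxide to the methyl carbon of acetamide. For these bonds the computed path shows that among the bonds that form or break the one furthest along at the transition state is C6-O2, which forms, at 55% of its change in bond order; the one least far along is C8-C7, which forms, at 35%. The synchronicity at the transition state is 0.88: it is counted only over the bonds that form or break (C6-O2, C8-C7 and C7-C6), not over those that only change their order, and 1 would mean that all of them have gone through the same share of their change in bond order.

Atom by atom, the IAO charge, at B3LYP-D3(BJ)/def2-SVP, in e at the reactant end of the path, the transition state, the product end: O2 -0.47, -0.31, -0.23; C6 0.46, 0.50, 0.58; C7 -0.45, -0.51, -0.40; C8 0.17, 0.20, 0.12; O3 0.04, -0.06, -0.21.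

O3 is the central oxygen of the carbonyl oxide, drawn with a formal positive charge between C8 and O2. By the computed charges, on the way to the transition state O3 has become more negative by 0.10 e: the largest such shift among the labelled atoms. In the drawing O3 sits next to both C6-O2 and C8-C7, bonded to one end of each. O2 is the terminal oxygen, drawn with a formal negative charge and bonded only to O3 on the reactant side. For this atom, on the way to the transition state O2 has become more positive by 0.16 e: the largest such shift among the labelled atoms.

The transfer of the methyl carbon C7 from the amide carbon to the carbonyl oxide carbon has a barrier in electronic energy above the separated molecules at ωB97M-V/def2-TZVP//B3LYP-D3(BJ)/def2-SVP in the gas phase that comes to 42.1 kcal/mol.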